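`C/[C:5]([CH3:2])=[C:10](\C)[N-:8][N+:7]#[C:9]c1ccc([N+](=O)[O-])cc1`

How high is the barrier of this step at four levels of theory, on one set of structures?

The bond to be made is H2-C9 and the bond to be broken is H2-C2, in the reaction `C/[C:5]([CH3:2])=[C:10](\C)[N-:8][N+:7]#[C:9]c1ccc([N+](=O)[O-])cc1>>C[C:5](=[CH2:2])/[C:10](C)=[N:8]\[N:7]=[CH:9]\c1ccc([N+](=O)[O-])cc1`. In the reactant, H2 stands on C2, a methyl carbon attached to C5. C5 is joined to C10 by a double bond, C10 carries N8, N8 carries N7, and N7 is joined to C9 by a triple bond. C9 bears the nitrophenyl ring. N8 has the negative formal charge and N7 the positive one. H2 therefore passes from one end of the six-atom chain C2, C5, C10, N8, N7, C9 to the other. As drawn, C2-C5 rises to a double bond, C10-N8 rises to a double bond and C5-C10 drops to a single bond. N7-C9 is triple on the left and double on the right, and N7 and N8 carry no formal charge in the product.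

The step drawn here, read from left to right, is a [1,6] shift of hydrogen from a methyl group, cis to the dipole on the far carbon of the vinyl group, to the nitrile carbon of an N-vinyl nitrile imine, giving an azine. This shift is one of two rival steps of this nitrile imine, and this calculation does not show it to beat the other, ring closure to a 4H-pyrazole.

The saddle point and the minima on both sides were optimised at B3LYP-D3(BJ)/def2-SVP, and every other level here is a single point on those structures. How high is the barrier on these structures, and how far does each single point stand from the geometry's own level?

What follows is electronic energy at B3LYP-D3(BJ)/def2-SVP in the gas phase, with each barrier counted from the reactant at its lowest located minimum, wherever nothing else is named. Moving H2 from C2 to C9 costs a barrier of 24.7 kcal/mol above the reactant at its lowest located minimum, in electronic energy at B3LYP-D3(BJ)/def2-SVP in the gas phase. A first single point brings a barrier of 23.6 kcal/mol above the reactant at its lowest located minimum, in electronic energy at B3LYP-D3(BJ)/6-31G(d)//B3LYP-D3(BJ)/def2-SVP in the gas phase. With that basis set kept and another functional in place, the calculation has a barrier of 25.8 kcal/mol above the reactant at its lowest located minimum, in electronic energy at M06-2X/6-31G(d)//B3LYP-D3(BJ)/def2-SVP in the gas phase. On the basis set of the geometry's own level, a third functional gives a barrier of 23.6 kcal/mol above the reactant at its lowest located minimum, in electronic energy at ωB97X-D/def2-SVP//B3LYP-D3(BJ)/def2-SVP in the gas phase.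

Now the product against the reactant. The geometry's own level has a reaction energy that comes to -20.5 kcal/mol between the reactant and the product, each at its lowest located minimum, in electronic energy at B3LYP-D3(BJ)/def2-SVP in the gas phase. The first single point brings a reaction energy that comes to -23.0 kcal/mol between the reactant and the product, each at its lowest located minimum, in electronic energy at B3LYP-D3(BJ)/6-31G(d)//B3LYP-D3(BJ)/def2-SVP in the gas phase. The second has a reaction energy that comes to -25.3 kcal/mol between the reactant and the product, each at its lowest located minimum, in electronic energy at M06-2X/6-31G(d)//B3LYP-D3(BJ)/def2-SVP in the gas phase. The third gives a reaction energy that comes to -24.9 kcal/mol between the reactant and the product, each at its lowest located minimum, in electronic energy at ωB97X-D/def2-SVP//B3LYP-D3(BJ)/def2-SVP in the gas phase.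

What remains is the distance of each single point from the geometry's own level, in the same order. For the first, from B3LYP-D3(BJ)/def2-SVP to B3LYP-D3(BJ)/6-31G(d)//B3LYP-D3(BJ)/def2-SVP the barrier, counted from the reactant at its lowest located minimum, falls by 1.1 kcal/mol; both barriers are in electronic energy in the gas phase. For the second, from B3LYP-D3(BJ)/def2-SVP to M06-2X/6-31G(d)//B3LYP-D3(BJ)/def2-SVP the barrier, counted from the reactant at its lowest located minimum, rises by 1.1 kcal/mol; both barriers are in electronic energy in the gas phase. For the third, from B3LYP-D3(BJ)/def2-SVP to ωB97X-D/def2-SVP//B3LYP-D3(BJ)/def2-SVP the barrier, counted from the reactant at its lowest located minimum, falls by 1.1 kcal/mol; both barriers are in electronic energy in the gas phase.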